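`N#Cc1ccc([C:5]#[N+:1][CH-:8][C:6](C#N)=[CH2:7])cc1`

The question is which bonds change in the step drawn below, and how that step stands within its class. At the reacting ends of the chain sit a benzene ring on C5, carrying a cyano group para to the chain, and two hydrogens on C7, with a second cyano group on the neighbouring C6: `N#Cc1ccc([C:5]#[N+:1][CH-:8][C:6](C#N)=[CH2:7])cc1>>N#Cc1ccc([C:5]2=[N:1][CH:8]=[C:6](C#N)[CH2:7]2)cc1`.

As drawn, from left to right, this step is a 1,5-electrocyclisation of a C-vinyl nitrile ylide.

On the left, the molecule is open, with five atoms in a row from C5 to C7 and the benzene ring as its only ring. C5 is triply bonded to N1, which bears the formal positive charge. N1 is singly bonded to C8, a carbon with one hydrogen and the formal negative charge. C8 is singly bonded to C6, and C6 is doubly bonded to C7, the methylene end of the chain.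

On the right stands a molecule with no formal charges, and the benzene ring is now a substituent on a second ring. That second ring has five members, one nitrogen and four carbons.

The one new bond is C5-C7, which joins the carbon bearing the benzene ring to the methylene end and closes the ring. No pair of atoms loses its bond altogether. C5-N1 is a triple bond on the left and a double bond on the right. C6-C7 drops to a single bond. C8-C6 rises to a double bond. C7 ends up as a ring methylene, flanked by C5 and C6.

Both levels are run on one set of geometries, from B3LYP-D3(BJ)/def2-SVP; the comparison is of electronic energies in the gas phase; by reaction energy is meant the difference between the reactant and the product, each at its lowest located minimum.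

The reaction energy of this step is -45.0 kcal/mol at B3LYP-D3(BJ)/def2-SVP, -54.1 kcal/mol at ωB97M-V/def2-TZVP: a shift of -9.1 kcal/mol.

For this class (145 counted steps), the median shift is -8.9 kcal/mol, with eight of ten between -9.8 kcal/mol and -7.4 kcal/mol; among those counted, this step lies inside that span.

As to a further step of the class, the estimate of the reaction energy at ωB97M-V/def2-TZVP is the value at B3LYP-D3(BJ)/def2-SVP less 8.9 kcal/mol, with a margin of 1.5 kcal/mol, as far as that span reaches from the median; what the margin covers is the shift's spread among the counted steps, not the error of either level.

On this step: -45.0 kcal/mol less 8.9 kcal/mol gives -53.9 kcal/mol; the value computed at ωB97M-V/def2-TZVP is -54.1 kcal/mol, 0.2 kcal/mol away, inside the margin; if the 8.9 kcal/mol is left out, the gap comes to 9.1 kcal/mol.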